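`CCOC1=[CH:4][C@:1]2(C)[N:7]=[N:5][C@H:6]1[N:8]=[N:9]2`

Two bonds have to break here, C1-N9 and N8-C6, and on our board the step is drawn as `CCOC1=[CH:4][C@:1]2(C)[N:7]=[N:5][C@H:6]1[N:8]=[N:9]2>>CCOc1[cH:6][n:5][n:7][c:1](C)[cH:4]1.[N:8]#[N:9]`. Nothing has to be made between atoms that are still apart. Let us read the left side. C1 and C6 are the bridgeheads, and three two-atom bridges join them: N9-N8, N5-N7, and C4 with the carbon that bears the ethoxy group. C1 carries the methyl group. Cut C1-N9 and N8-C6, and the N9-N8 bridge leaves as dinitrogen, drawn double on the left and triple on the right. The six remaining ring atoms stay as a six-membered ring, in which C1-N7, C1-C4 and C6-N5 gain double-bond character and N5-N7 loses it.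

The step drawn here, read from left to right, is a retro-Diels-Alder loss of dinitrogen from the bicyclic adduct of an azine and an alkyne.

We locate the saddle point and the minima on both sides at B3LYP-D3(BJ)/def2-SVP, and every other level is a single point on those geometries. How high is the saddle point above the reactant, and what number does each level put on it? How much energy separates the two sides at each level?

Before we write any energy down, energies are given in electronic energy at B3LYP-D3(BJ)/def2-SVP in the gas phase, unless something else is named, and a barrier is counted from the reactant at its lowest located minimum. For the loss of dinitrogen, the calculation gives a barrier of 2.0 kcal/mol in electronic energy above the reactant at its lowest located minimum at B3LYP-D3(BJ)/def2-SVP in the gas phase. Our first single point on those geometries brings a barrier of 2.8 kcal/mol in electronic energy above the reactant at its lowest located minimum at M06-2X/def2-TZVP//B3LYP-D3(BJ)/def2-SVP in the gas phase. Beside it on the board we write a barrier of 3.2 kcal/mol in electronic energy above the reactant at its lowest located minimum at PBE0-D3(BJ)/def2-TZVP//B3LYP-D3(BJ)/def2-SVP in the gas phase. Next in the column stands a barrier of 3.2 kcal/mol in electronic energy above the reactant at its lowest located minimum at ωB97X-D/6-311+G(d,p)//B3LYP-D3(BJ)/def2-SVP in the gas phase. The column closes with a barrier of 3.5 kcal/mol in electronic energy above the reactant at its lowest located minimum at ωB97X-D/def2-SVP//B3LYP-D3(BJ)/def2-SVP in the gas phase.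

Now we turn to the two ends of the path. The geometry's own level yields a reaction energy of -61.8 kcal/mol in electronic energy between the separate, relaxed molecules of the two sides at B3LYP-D3(BJ)/def2-SVP in the gas phase. The first single point brings a reaction energy of -65.4 kcal/mol in electronic energy between the separate, relaxed molecules of the two sides at M06-2X/def2-TZVP//B3LYP-D3(BJ)/def2-SVP in the gas phase. We add a reaction energy of -56.5 kcal/mol in electronic energy between the separate, relaxed molecules of the two sides at PBE0-D3(BJ)/def2-TZVP//B3LYP-D3(BJ)/def2-SVP in the gas phase. The next entry is a reaction energy of -62.9 kcal/mol in electronic energy between the separate, relaxed molecules of the two sides at ωB97X-D/6-311+G(d,p)//B3LYP-D3(BJ)/def2-SVP in the gas phase. This column closes with a reaction energy of -61.3 kcal/mol in electronic energy between the separate, relaxed molecules of the two sides at ωB97X-D/def2-SVP//B3LYP-D3(BJ)/def2-SVP in the gas phase.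

Let us set each barrier against the one from the geometry's own level, keeping our order of levels. We start at the top of the column: going from B3LYP-D3(BJ)/def2-SVP to M06-2X/def2-TZVP//B3LYP-D3(BJ)/def2-SVP, in electronic energy in the gas phase, moves the barrier, counted from the reactant at its lowest located minimum, by 0.8 kcal/mol, which counts as about the same. On the next line of the board, going from B3LYP-D3(BJ)/def2-SVP to PBE0-D3(BJ)/def2-TZVP//B3LYP-D3(BJ)/def2-SVP, in electronic energy in the gas phase, raises the barrier, counted from the reactant at its lowest located minimum, by 1.2 kcal/mol. We write below that, going from B3LYP-D3(BJ)/def2-SVP to ωB97X-D/6-311+G(d,p)//B3LYP-D3(BJ)/def2-SVP, in electronic energy in the gas phase, raises the barrier, counted from the reactant at its lowest located minimum, by 1.2 kcal/mol. And on the bottom line, going from B3LYP-D3(BJ)/def2-SVP to ωB97X-D/def2-SVP//B3LYP-D3(BJ)/def2-SVP, in electronic energy in the gas phase, raises the barrier, counted from the reactant at its lowest located minimum, by 1.5 kcal/mol.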